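`O=[N+]([O-])c1ccc([C:9]#[N+:6][CH-:4]/[CH:5]=[CH:7]\[CH3:10])cc1`

Student: How does a hydrogen get from the methyl end of this chain over to the nitrile carbon, and what does the trip cost?

Tutor: Where does H10 stand at the top of the path, and how high is that top? Start with the drawing: `O=[N+]([O-])c1ccc([C:9]#[N+:6][CH-:4]/[CH:5]=[CH:7]\[CH3:10])cc1>>O=[N+]([O-])c1ccc(/[CH:9]=[N:6]/[CH:4]=[CH:5]\[CH:7]=[CH2:10])cc1`

As drawn, from left to right, this step is a [1,6] shift of hydrogen from a methyl group, cis to the dipole on the far carbon of the vinyl group, to the nitrile carbon of a C-vinyl nitrile ylide, giving a 2-azatriene.

Read the left side atom by atom. C9 carries the ring with the nitro group and is triple-bonded to N6, which bears a positive formal charge. N6 is joined to C4, which bears a negative formal charge. From C4 the chain runs on to C5, then by a double bond to C7, and C7 holds the methyl carbon C10, with H10 as one of its three hydrogens.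

Now the right side. The former H10 sits on C9, so H10-C9 forms and H10-C10 breaks. The rest of the chain has to reorganise in the same step: N6-C9 goes from triple to double as drawn, C5-C4 rises to a double bond, C7-C5 drops to a single bond, and C10-C7 rises to a double bond.

Three questions are open. How long are the two bonds to H10 at the saddle point? Has one of them come further than the other? Does H10 carry charge with it?

The reactant begins with H10-C10 at 1.10 Å at the reactant end of the path, and the product ends with H10-C9 at 1.10 Å at the product end of the path. The saddle point, with a single imaginary frequency of 1057i cm-1, has lengths of 1.45 Å for H10-C9 and 1.29 Å for H10-C10 at the transition state.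

To compare progress, a word on the scale: the bond orders are of Wiberg's kind, in the IAO basis and the charges are IAO charges, at B3LYP-D3(BJ)/def2-SVP. The saddle point carries H10-C10 with a bond order of 0.56 at the transition state and H10-C9 with a bond order of 0.37. H10-C10 has covered 41% of the way to its product bond order, and H10-C9 has covered 40% of the way to its product bond order. At the transition state, H10-C10 and H10-C9 are about equally far along. The transition state is central, and along the path the bonds change in one stage.

What about the chain between the two carbons? Its atoms show C10-C7 with a bond order of 1.25 at the transition state, C5-C4 with a bond order of 1.28 and C7-C5 with a bond order of 1.58.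

As for the charge on the travelling atom, the calculation has H10 with a charge of 0.13 e at the reactant end of the path and H10 with a charge of 0.12 e at the transition state. The receiving carbon shows C9 with a charge of 0.04 e at the reactant end of the path and C9 with a charge of 0.02 e at the transition state.

That leaves the cost of the trip. For the energies, unless the sentence names something else, read every energy as electronic energy at ωB97M-V/def2-TZVP on geometries from B3LYP-D3(BJ)/def2-SVP in the gas phase and every barrier as measured from the minimum at the reactant end of the path. The calculation gives an 11.7 kcal/mol barrier in electronic energy above the minimum at the reactant end of the path at ωB97M-V/def2-TZVP//B3LYP-D3(BJ)/def2-SVP in the gas phase.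

And where does the step end? The step closes with a -25.1 kcal/mol reaction energy in electronic energy between the minima at the two ends of the path at ωB97M-V/def2-TZVP//B3LYP-D3(BJ)/def2-SVP in the gas phase.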